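The bonds to account for in `C[Se@@:7](=[O:4])[CH2:6][CH2:2]c1ncco1>>C[Se:7][OH:4].c1coc([CH:2]=[CH2:6])n1` are H2-O4, which forms, and H2-C2 and C6-Se7, which break. As drawn, from left to right, this step is a selenoxide syn elimination. The reactant `C[Se@@:7](=[O:4])[CH2:6][CH2:2]c1ncco1` is a selenoxide: Se7 carries a methyl group, a double bond to O4, and a two-carbon chain attached through C6, and it is drawn as a stereocentre. C6 and C2 are both methylene carbons, and H2 is one of the two hydrogens on C2. C2 is attached to an oxazole, a five-membered ring with one nitrogen and one oxygen, at the ring carbon between those two atoms. H2 passes from C2 to O4. C2-C6 rises to a double bond, and Se7-O4 drops to a single bond. One product, `C[Se:7][OH:4]`, has a selenium atom bearing the methyl group and a hydroxyl group made of O4 and the former H2. The other, `[CH2:6]=[CH:2]c1ncco1`, is the oxazole with C2 and C6 as its vinyl group. At the saddle point, the reacting atoms H2, O4, Se7, C6 and C2 form a ring of five atoms. Nothing was optimised in a solvent model: the gas-phase geometries are kept, and the energy in such a model is computed on them as they are; a barrier is counted from the reactant at its lowest located minimum; one level serves throughout, B3LYP-D3(BJ)/def2-SVP, and the energies are electronic. For this step the calculation gives a barrier of 15.3 kcal/mol in the gas phase and of 17.0 kcal/mol in a conductor-like polarizable continuum model of acetonitrile; the shift with the change of medium is +1.7 kcal/mol. In the class as counted, 134 steps, a median shift of +2.1 kcal/mol is found, and a span of +0.8 kcal/mol to +3.0 kcal/mol for eight of ten; this step is one of the counted; it lies within that span. With a further step of the class in view, the estimate of the barrier in the conductor-like model of acetonitrile is the value in the gas phase plus 2.1 kcal/mol; the margin that goes with the estimate is 1.3 kcal/mol, the farthest that the span runs from its median; the margin speaks of the shift alone and leaves open whether the continuum model is right; the margin of this class is larger than half of its median shift (1.3 kcal/mol against 2.1 kcal/mol): in eight of ten counted steps the barrier shifts the same way, by +0.8 kcal/mol at one end and +3.0 kcal/mol at the other. This step's barrier by the rule is 15.3 kcal/mol plus 2.1 kcal/mol, which is 17.4 kcal/mol; the barrier computed in the conductor-like model of acetonitrile is 17.0 kcal/mol; the two lie 0.4 kcal/mol apart, inside the margin; had nothing been added, 1.7 kcal/mol would lie between the two.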